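`O=[N+]([O-])c1ccc([S@:7](=O)[O:6][CH2:4][C:2]#[CH:8])cc1`

Start with the ring, class: at the saddle point the reacting atoms form a ring of five, S7, O6, C4, C2 and C8. Where do those atoms sit in the molecule? Here is the reaction as drawn: `O=[N+]([O-])c1ccc([S@:7](=O)[O:6][CH2:4][C:2]#[CH:8])cc1>>O=[N+]([O-])c1ccc([S@@:7](=O)([CH:8]=[C:2]=[CH2:4])=[O:6])cc1`.

Read the left side with me. Sulfur S7 carries the aromatic ring with its nitro group, a doubly bonded oxygen, and O6. O6 is bonded to the methylene carbon C4, C4 is joined to C2, and C2 is triple-bonded to the end carbon C8. Now the right side. C8 is bonded to S7, the chain C8, C2, C4 holds two double bonds, and O6 is a second doubly bonded oxygen on sulfur. Which bonds change, then? C8-S7 forms and C4-O6 breaks. C2-C4 rises to a double bond, and so does O6-S7. C8-C2 is drawn triple on the left and double on the right. As drawn, from left to right, this step is a [2,3] rearrangement of a propargyl sulfinate to an allenyl sulfone.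

Where was the saddle point found? The saddle point and the minima on both sides were optimised at B3LYP-D3(BJ)/def2-SVP, and each other level you will meet is a single point on those geometries. Two questions are open. What does each other level do to the barrier? And how high is the barrier at each of them? Unless something else is named, an energy here is an electronic energy at B3LYP-D3(BJ)/def2-SVP in the gas phase, and a barrier is counted from the reactant at its lowest located minimum.

Take the shifts one level at a time, and keep your eye on the direction each one names. Going from B3LYP-D3(BJ)/def2-SVP to PBE0-D3(BJ)/def2-SVP//B3LYP-D3(BJ)/def2-SVP, in electronic energy in the gas phase, lowers the barrier, counted from the reactant at its lowest located minimum, by 4.4 kcal/mol. Next, going from B3LYP-D3(BJ)/def2-SVP to M06-2X/6-311+G(d,p)//B3LYP-D3(BJ)/def2-SVP, in electronic energy in the gas phase, raises the barrier, counted from the reactant at its lowest located minimum, by 3.4 kcal/mol. Third in the row, going from B3LYP-D3(BJ)/def2-SVP to ωB97X-D/6-311+G(d,p)//B3LYP-D3(BJ)/def2-SVP, in electronic energy in the gas phase, raises the barrier, counted from the reactant at its lowest located minimum, by 1.1 kcal/mol. The last level differs from the third in its basis set alone. For that one, going from B3LYP-D3(BJ)/def2-SVP to ωB97X-D/def2-TZVP//B3LYP-D3(BJ)/def2-SVP, in electronic energy in the gas phase, lowers the barrier, counted from the reactant at its lowest located minimum, by 5.5 kcal/mol.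

With the shifts in hand, what are the barriers themselves? Take them in that same order, and begin from the level of the geometry. The calculation gives this step a barrier of 33.2 kcal/mol in electronic energy above the reactant at its lowest located minimum at B3LYP-D3(BJ)/def2-SVP in the gas phase. The first level of the row gives a barrier of 28.8 kcal/mol in electronic energy above the reactant at its lowest located minimum at PBE0-D3(BJ)/def2-SVP//B3LYP-D3(BJ)/def2-SVP in the gas phase. The second has a barrier of 36.6 kcal/mol in electronic energy above the reactant at its lowest located minimum at M06-2X/6-311+G(d,p)//B3LYP-D3(BJ)/def2-SVP in the gas phase. For the third, the step comes with a barrier of 34.3 kcal/mol in electronic energy above the reactant at its lowest located minimum at ωB97X-D/6-311+G(d,p)//B3LYP-D3(BJ)/def2-SVP in the gas phase. The row closes with a barrier of 27.7 kcal/mol in electronic energy above the reactant at its lowest located minimum at ωB97X-D/def2-TZVP//B3LYP-D3(BJ)/def2-SVP in the gas phase.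

Now the two sides of the drawn reaction, each as a relaxed molecule on its own. What separates them in energy? Begin again from the level of the geometry, where you find a reaction energy in electronic energy between the separate, relaxed molecules of the two sides at B3LYP-D3(BJ)/def2-SVP in the gas phase that comes to -1.4 kcal/mol. Beside it stands a reaction energy in electronic energy between the separate, relaxed molecules of the two sides at PBE0-D3(BJ)/def2-SVP//B3LYP-D3(BJ)/def2-SVP in the gas phase that comes to -5.4 kcal/mol. Next stands a reaction energy in electronic energy between the separate, relaxed molecules of the two sides at M06-2X/6-311+G(d,p)//B3LYP-D3(BJ)/def2-SVP in the gas phase that comes to 0.3 kcal/mol. Then comes a reaction energy in electronic energy between the separate, relaxed molecules of the two sides at ωB97X-D/6-311+G(d,p)//B3LYP-D3(BJ)/def2-SVP in the gas phase that comes to -4.2 kcal/mol. The row ends with a reaction energy in electronic energy between the separate, relaxed molecules of the two sides at ωB97X-D/def2-TZVP//B3LYP-D3(BJ)/def2-SVP in the gas phase that comes to -16.6 kcal/mol.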